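Two bonds have to be made in `CC(=O)/[CH:1]=[N+:3](/C)[O-:5].C1C[CH:7]=[CH:8]1>>CC(=O)[C@H:1]1[N:3](C)[O:5][C@@H:7]2CC[C@H:8]12`: C1-C8 and O5-C7. The bonds given up are the double ones: C1-N3 drops to a single bond, and C8-C7 drops to a single bond. The step drawn here, read from left to right, is a 1,3-dipolar cycloaddition of a nitrone to an alkene. On the left side, C1 carries one hydrogen and a carbonyl group and stands double-bonded to N3. N3 bears a methyl group and a formal positive charge, and the oxygen O5 on N3 bears a formal negative charge. The alkene partner is a ring of four carbon atoms, with C7 and C8 as its two doubly bonded members. C7 and C8 each carry one hydrogen on the left side, and the two other ring atoms are methylene groups. On the right side, C1 is joined to C8 and O5 to C7, so a new ring of five atoms, C1, N3, O5, C7 and C8, closes. Within it N3 and O5 stay bonded to each other. That ring shares C8-C7 with the ring of four carbons, and N3 and O5 are neutral there. The transition state is endo, and the carbonyl group on C1 is s-trans.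

Energies keep to one convention: the setting, unless another is named: electronic energy, B3LYP-D3(BJ)/def2-SVP, the gas phase, with a barrier measured from the complex of the two partners. Bond orders are Wiberg bond orders in the IAO basis. The two distances to read along the path are C1-C8 and O5-C7. 3% of the way along the stretch of the path in which the bonds change, the electronic energy at B3LYP-D3(BJ)/def2-SVP in the gas phase lies 4.9 kcal/mol above the complex of the two partners; C1-C8 measures 2.72 Å (bond order 0.05), O5-C7 measures 2.55 Å (0.06).

Where does the transition state lie? 49% of the stretch of the path in which the bonds change lies before the transition state. How high is the barrier there? Its height comes out as a barrier of 16.0 kcal/mol at B3LYP-D3(BJ)/def2-SVP in the gas phase, in electronic energy, above the complex of the two partners. Beside it stands a barrier of 18.6 kcal/mol at ωB97M-V/def2-TZVP//B3LYP-D3(BJ)/def2-SVP in the gas phase, in electronic energy, above the complex of the two partners. Is the transition state early or late? Early or late is judged here by the bond orders: on average the two forming bonds have come 39% of their way at the transition state (early under 40%, late over 60%), which makes it early; the place on the way, in per cent of the stretch, is a second measure. The path runs in one stage.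

The same two distances, C1-C8 and O5-C7, are read once more on the far side of the transition state. 98% of the way along the stretch of the path in which the bonds change, the electronic energy at B3LYP-D3(BJ)/def2-SVP in the gas phase lies 18.9 kcal/mol below the complex of the two partners; C1-C8 measures 1.61 Å (bond order 0.93), O5-C7 measures 1.56 Å (0.88). At 98% of that stretch the path is not yet at its end: the energy there lies 8.6 kcal/mol above the minimum at the product end of the path. The calculation gives a -27.5 kcal/mol reaction energy at B3LYP-D3(BJ)/def2-SVP in the gas phase, in electronic energy, between the minima at the two ends of the path.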